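Seeing the structures, the forecaster thought first of the two adjacent nitrogen atoms in the six-membered ring. What leaves, and what stays behind? As drawn: `CC(C)[C:1]1=[C:6](C)[CH2:7][N:4]=[N:5][CH2:8]1>>CC(C)[C:1]([C:6](C)=[CH2:7])=[CH2:8].[N:5]#[N:4]`. As drawn, from left to right, this step is a retro-Diels-Alder loss of dinitrogen from a 3,6-dihydropyridazine to a diene.

The ring runs through C1, C6, C7, N4, N5 and C8 and back to C1, with the isopropyl group on C1 and the methyl group on C6. C7-N4 and C8-N5 break. N4-N5 rises to a triple bond, C1-C6 drops to a single bond, and C6-C7 and C8-C1 each rise to a double bond. This drawing leaves three questions open: how long the breaking bonds are at the top of the path, how far the change has gone there, and how high that top lies.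

The forecaster reasoned that releasing dinitrogen and gaining a conjugated diene would make the step strongly downhill. It argued that so downhill a step should have an early transition state resembling the reactant, with the two carbon-nitrogen bonds only modestly stretched. The forecaster expected distances well short of those of a late, nearly separated geometry. The forecaster reasoned that the isopropyl group next to C8 would stretch C8-N5 a little beyond C7-N4. The forecaster thought alkyl groups on the forming diene would lower the barrier a little. It judged that loss of dinitrogen from such rings should need only mild warming, and that the barrier should be of a matching size.

Is there a real saddle point to talk about, and does its motion involve both bonds? The calculation finds a single imaginary frequency of 549i cm-1. C8-N5 makes up 49% of the stretching of the two breaking bonds in the imaginary mode, and C7-N4 makes up 51% of the stretching of the two breaking bonds in the imaginary mode.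

Now the distances, one bond at a time. The optimised path takes the first bond from C8-N5 at 1.50 Å at the reactant end of the path to C8-N5 at 1.83 Å at the transition state. The forecast of 2.04 Å for C8-N5 is 0.21 Å longer than the calculated value. The second bond goes from C7-N4 at 1.50 Å at the reactant end of the path to C7-N4 at 1.85 Å at the transition state. The forecast of 2.00 Å for C7-N4 is 0.15 Å longer than the calculated value and counts as a hit. Set side by side, C8-N5 at the transition state, 1.83 Å, and C7-N4, 1.85 Å, are about the same.

A distance alone leaves open how much bonding remains, and a sceptic asks for that separately. Here by bond order is meant the Wiberg bond order in the IAO basis, by charge the IAO charge, at B3LYP-D3(BJ)/def2-SVP. The two breaking bonds appear as C8-N5 with a bond order of 0.59 at the transition state and C7-N4 with a bond order of 0.57. On the other side of the ledger stand C8-C1 with a bond order of 1.28, C6-C7 with a bond order of 1.29 and N4-N5 with a bond order of 2.35. The former double bond of the ring appears as C1-C6 with a bond order of 1.50.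

How far has the change gone by then? C8-N5 has covered 39% of the way to its product bond order, and C7-N4 has covered 41% of the way to its product bond order. The two breaking bonds have made 40% of their change in bond order on average. Along the path C7-N4 and C8-N5 change together. The blind forecast that the transition state would be early holds: the saddle point is early.

Do the atoms that part company carry much charge with them? One nitrogen has -0.10 e on N4 at the reactant end of the path and then -0.07 e on N4 at the transition state. The carbon bonded to it has -0.19 e on C7 at the reactant end of the path and then -0.22 e on C7 at the transition state.

That leaves the energy, and with it the question of what counts as the reference. Unless something else is named, an energy here is an electronic energy at ωB97M-V/def2-TZVP on geometries from B3LYP-D3(BJ)/def2-SVP in the gas phase, and a barrier is counted from the minimum at the reactant end of the path. The balance of the step is a -35.4 kcal/mol reaction energy in electronic energy between the minima at the two ends of the path at ωB97M-V/def2-TZVP//B3LYP-D3(BJ)/def2-SVP in the gas phase. Can one functional be trusted with the height of the pass? Several can be asked on the same structures. Keeping the structures of the saddle point and of the minima on both sides as B3LYP-D3(BJ)/def2-SVP gave them, the barrier in electronic energy above the minimum at the reactant end of the path in the gas phase is 12.1 kcal/mol at B3LYP-D3(BJ)/def2-SVP, 11.2 kcal/mol at B3LYP-D3(BJ)/6-31G(d), 13.9 kcal/mol at M06-2X/def2-TZVP, 16.0 kcal/mol at ωB97X-D/def2-TZVP and 15.1 kcal/mol at ωB97M-V/def2-TZVP. The blind forecast of 24.0 kcal/mol for the barrier in electronic energy above the minimum at the reactant end of the path at ωB97M-V/def2-TZVP//B3LYP-D3(BJ)/def2-SVP in the gas phase lies 8.9 kcal/mol over the calculated value.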